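`O=[S@@:8]1[CH2:1][CH:2]=[CH:3][C@H:7](c2ncco2)[O:4]1>>O=[S:8]=[O:4].c1coc(/[CH:7]=[CH:3]/[CH:2]=[CH2:1])n1`

`O=[N+]([O-])c1cccc([C@H:7]2[CH:3]=[CH:2][CH2:1][S@@:8](=O)[O:4]2)c1>>O=[N+]([O-])c1cccc(/[CH:7]=[CH:3]/[CH:2]=[CH2:1])c1.O=[S:8]=[O:4]`

The two reactions shown share their class: either one, taken from left to right as drawn, is a retro-hetero-Diels-Alder loss of sulfur dioxide from a sultine to a diene.

The single change between the two structures is the group on C7: the oxazol-2-yl member carries an oxazol-2-yl ring there, the 3-nitrophenyl member a 3-nitrophenyl ring. The left-hand side of each reaction is one molecule, a six-membered ring that runs S8, C1, C2, C3, C7, O4, with a further oxygen on S8 outside the ring. The right-hand side is two molecules: sulfur dioxide, made up of S8, O4 and that further oxygen, and an open-chain diene that runs C1, C2, C3, C7.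

In both members C1-S8 is gone and C7-O4 is gone, and the ring is open. C1-C2 rises to a double bond, C3-C7 rises to a double bond, O4-S8 rises to a double bond, and C2-C3 drops to a single bond. The stereocentres drawn at C7 and S8 on the left have no counterpart on the right, where C3-C7 is drawn as a trans double bond.

The changed group sits directly on an atom whose bonds change, on each side: on the left on the ring atom C7, bonded to O4; on the right on C7 at the end of the diene. The oxazol-2-yl ring is joined to C7 through its carbon between nitrogen and oxygen. In the 3-nitrophenyl ring the nitro group stands further off, meta to the ring carbon joined to C7.

Either member's reaction energy is a difference between the separate, relaxed molecules of the two sides: right-hand side less left-hand side; the level B3LYP-D3(BJ)/def2-SVP and electronic energy are common to the four reaction energies; lower means more negative or less positive, and a lower member is named only where the two differ by more than 1.0 kcal/mol; reactants and products keep their gas-phase structures, and the solvent model is applied to these in a single-point calculation.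

In the gas phase the reaction energy of the oxazol-2-yl member is 5.6 kcal/mol and that of the 3-nitrophenyl member 10.4 kcal/mol; the oxazol-2-yl member's reaction energy is the lower of the two, by 4.8 kcal/mol.

In a conductor-like polarizable continuum model of toluene, 6.1 kcal/mol is computed as the reaction energy of the oxazol-2-yl member, 10.3 kcal/mol as that of the 3-nitrophenyl member: the oxazol-2-yl member is lower in reaction energy by 4.2 kcal/mol.

Subtracting the oxazol-2-yl member's reaction energy from the 3-nitrophenyl member's gives the energy of a formal exchange: the 3-nitrophenyl member's reaction forwards, the oxazol-2-yl member's backwards.

As the medium changes, the oxazol-2-yl member's reaction energy shifts by +0.5 kcal/mol, the 3-nitrophenyl member's by -0.1 kcal/mol; that takes the difference from +4.8 kcal/mol to +4.2 kcal/mol: a change of 0.6 kcal/mol.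

In this class, where 240 pairs of 221 reactions are counted, the median shift of a reaction energy is 0.3 kcal/mol in size, the median change of a difference 0.2 kcal/mol; eight in ten differences change by 0.4 kcal/mol or less; 132 pairs can be ranked in the gas phase, and in the conductor-like model of toluene the ranking is unchanged in 125, reversed in none and lost, as too close, in 7; this pair was itself counted.

In the case of one more pair from this class, take the difference as it stands in the gas phase and use that value in the conductor-like model of toluene: eight pairs out of ten stay within 0.4 kcal/mol; the lower member stays the lower in 125 of 132 pairs that can be ranked; the 0.2 kcal/mol of a difference compares with 0.3 kcal/mol for a reaction energy on its own: larger, though not double; whether the continuum model is right in itself, these counts do not say.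

The rule, applied to this pair, misses by 0.6 kcal/mol, outside the 0.4 kcal/mol allowed; and the oxazol-2-yl member keeps the lower reaction energy from the gas phase to the conductor-like model of toluene.

How often such an estimate holds was counted on some computed cases of the class; for further cases it may hold less often.

A basis as small as def2-SVP describes oxidised sulfur poorly. With the geometries unchanged, a better level, ωB97M-V/def2-TZVP, gives gas-phase reaction energies of +1.9 kcal/mol for the oxazol-2-yl member and +5.5 kcal/mol for the 3-nitrophenyl member.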